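`C/[C:8](=[CH:4]/[C:9](C(F)(F)F)=[O:2])[O:7][C:6](=O)c1cccc(Cl)c1>>C[C:8](/[CH:4]=[C:9](/C(F)(F)F)[O:2][C:6](=O)c1cccc(Cl)c1)=[O:7]`

`CC(C)(C)[C:6](=O)[O:7]/[C:8](C)=[CH:4]\[C:9](C(F)(F)F)=[O:2]>>CC(C)(C)[C:6](=O)[O:2]/[C:9](C(F)(F)F)=[CH:4]\[C:8](C)=[O:7]`

The two reactions drawn here belong to one class: read from left to right, each is a 1,5-shift of an acyl group between the two oxygens of an enol ester of a 1,3-dicarbonyl compound.

Common to both reactions is the five-atom chain O7, C8, C4, C9, O2. In each reactant, C8 carries a methyl group and O7, and a double bond joins it to C4, which bears one hydrogen. C9 carries a trifluoromethyl group and is double-bonded to O2. O7 is also bonded to C6, the carbonyl carbon of an ester group.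

In both reactions O2-C6 forms and O7-C6 breaks. Within the chain, the drawings show C9-C4 and C8-O7 each rising to a double bond, while O2-C9 and C4-C8 each drop to a single bond.

The one group that differs stands on C6: the 3-chlorophenyl member has a 3-chlorophenyl ring there, and the tert-butyl member has a tert-butyl group. In each case this group is bonded directly to C6, the atom at which the new bond to oxygen forms and the old one breaks, and it lies outside the chain.

Each product is an isomer of its reactant. C8 is now a ketone carbon, bearing the methyl group and double-bonded to O7. C9 bears the trifluoromethyl group and O2 and is double-bonded to C4. C6, still carrying its group, is the carbonyl carbon of an ester group on O2.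

One set of geometries, from the gas phase, serves both media; electronic energy and the level B3LYP-D3(BJ)/def2-SVP hold for every barrier here; two barriers that lie 1.0 kcal/mol or less apart count as too close to call; the two barriers have one kind of zero: the reactant at its lowest located minimum.

For the 3-chlorophenyl member the barrier in the gas phase is 15.8 kcal/mol, for the tert-butyl member it is 12.2 kcal/mol; the tert-butyl member's is the lower by 3.6 kcal/mol.

In a conductor-like polarizable continuum model of acetonitrile the calculation gives 16.6 kcal/mol for the 3-chlorophenyl member and 13.4 kcal/mol for the tert-butyl member; between the two lies a gap of 3.2 kcal/mol, the tert-butyl member being the lower.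

Set against the gas phase, the conductor-like model of acetonitrile moves the 3-chlorophenyl member's barrier by +0.8 kcal/mol and the tert-butyl member's by +1.2 kcal/mol; the gap, the tert-butyl member's barrier less the 3-chlorophenyl member's, goes from -3.6 kcal/mol to -3.2 kcal/mol: a move of 0.4 kcal/mol.

Taking the counted pairs of the class together, 311 pairs of 235 reactions, by size, the median move is 0.5 kcal/mol for a barrier and 0.3 kcal/mol for a gap, and eight gaps of ten move by 0.8 kcal/mol or less; counted over the 175 pairs whose gap is called in the gas phase: the same order in the conductor-like model of acetonitrile in 149, the other order in none, too close to call in 26; this pair is among those counted.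

With a further pair of the class in view, carry the gap over from the gas phase to the conductor-like model of acetonitrile unchanged and allow 0.8 kcal/mol, which covers eight cases of ten; against a gap's 0.3 kcal/mol, a barrier's own median move is 0.5 kcal/mol: more, but not twice as much; the 0.8 kcal/mol comes from the spread of the gaps' moves and holds nothing of the error of the continuum model.

For this pair the gap's move is 0.4 kcal/mol: within the 0.8 kcal/mol of eight in ten; and the order stands: the lower barrier is the tert-butyl member's in the gas phase and in the conductor-like model of acetonitrile.

How often such an estimate holds was counted on some computed cases of the class; for further cases it may hold less often.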